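The reaction has to be on the table before anything is judged: `COC(=O)C[N+:8](=[CH2:6])[O-:1].O=[N+]([O-])/[CH:7]=[CH:2]/C(F)(F)F>>COC(=O)C[N:8]1[CH2:6][C@H:2](C(F)(F)F)[C@@H:7]([N+](=O)[O-])[O:1]1`.

The forecaster's first thought was that both alkene carbons, C2 and C7, should be strongly short of electrons. The forecaster reasoned that the nitro group should pull hardest and mistook C7 for the more electrophilic centre, which in this nitroalkene is C2, the carbon β to the nitro group. On that mistaken premise, the nucleophilic oxygen O1 should seek out C7, and C6 should pair with C2. The forecaster assumed that the nitrone would be electron-rich relative to the alkene. It reasoned that the filled orbital of the nitrone would feed the empty orbital of the alkene. The groups on both alkene carbons were expected to push the barrier above that of a simple unsubstituted alkene. It expected the electronic match to pull the barrier back down again. For the lengths, the forecaster expected O1-C7 to be the shorter of the two new bonds at the transition state. On the same mistaken premise, C2 was thought to be less polarized than C7, so C6-C2 should stay the longer. The trifluoromethyl group on C2 was expected to hold that bond back as well. The forecaster expected a strongly exothermic reaction, and it reasoned that the transition state should be early rather than central. It pictured one bond well developed and the other still long at that point.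

As drawn, from left to right, this step is a 1,3-dipolar cycloaddition of a nitrone to an alkene.

Partner A is `[CH2:6]=[N+:8]([O-:1])CC(=O)OC`, which bears O1, C6 and N8, and partner B is `O=[N+]([O-])/[CH:7]=[CH:2]/C(F)(F)F`, which bears C2 and C7. Reading the drawing alone, C6 must join C2 and O1 must join C7, so two bonds form. The ring that closes holds N8, C6, C2, C7 and O1, which makes five atoms. C6-N8 drops to a single bond, and so does C2-C7.

Does the path stop anywhere on the way to the ring? The path runs in one stage. An energy needs its terms fixed: energies are given in electronic energy at ωB97M-V/def2-TZVP//B3LYP-D3(BJ)/def2-SVP in the gas phase and a barrier is counted from the complex of the two partners, unless something else is named. The transition state computed for this step is the exo one; the endo one lies lower in energy. How high, then, is the climb? The calculation gives a barrier that comes to 9.9 kcal/mol in electronic energy above the complex of the two partners at ωB97M-V/def2-TZVP//B3LYP-D3(BJ)/def2-SVP in the gas phase. The blind forecast of 11.0 kcal/mol for the barrier in electronic energy above the complex of the two partners at ωB97M-V/def2-TZVP//B3LYP-D3(BJ)/def2-SVP in the gas phase lies 1.1 kcal/mol over the calculated value and counts as a hit. And how do the two ends of the path compare? Next comes a reaction energy that comes to -37.0 kcal/mol in electronic energy between the minima at the two ends of the path at ωB97M-V/def2-TZVP//B3LYP-D3(BJ)/def2-SVP in the gas phase.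

A barrier is one number, and a sceptic wants to know what stands inside it. What does it cost to bend each partner into its saddle-point shape? The electronic distortion energy of partner B at B3LYP-D3(BJ)/def2-SVP in the gas phase, 11.2 kcal/mol, is smaller than that of partner A, 13.1 kcal/mol. And what do the two bent partners offer each other in return? Between them stands an electronic interaction energy of -30.7 kcal/mol between the two distorted partners at the transition state at B3LYP-D3(BJ)/def2-SVP in the gas phase. Which pair of frontier orbitals lies closer? The gap from the HOMO of partner A to the LUMO of partner B at B3LYP-D3(BJ)/def2-SVP, 2.8 eV, is smaller than the gap from the HOMO of partner B to the LUMO of partner A at B3LYP-D3(BJ)/def2-SVP, 7.9 eV. The first of those gaps joins the HOMO of partner A at -6.1 eV at B3LYP-D3(BJ)/def2-SVP and the LUMO of partner B at -3.3 eV at B3LYP-D3(BJ)/def2-SVP.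

Now the saddle point itself, beginning with the new bond between the two carbons: the optimised structure has C6-C2 at 2.09 Å at the transition state. The forecast of 2.35 Å for C6-C2 is 0.26 Å longer than the calculated value. The oxygen end comes next, with O1-C7 at 2.13 Å. The forecast of 2.05 Å for O1-C7 is 0.08 Å shorter than the calculated value and counts as a hit. Lengths need a yardstick, and the finished ring supplies C6-C2 at 1.54 Å at the product end of the path and O1-C7 at 1.37 Å.

A distance still leaves open how much bonding exists at that point, and how much charge has crossed. A second kind of measure is needed. Charges are IAO charges and bond orders are Wiberg bond orders in the IAO basis, at B3LYP-D3(BJ)/def2-SVP. What has moved between the molecules? Partner A has given up 0.16 e of charge at the transition state, and partner B has taken up 0.16 e of charge at the transition state. What do the new links carry? They show a bond order of 0.43 for C6-C2 at the transition state and a bond order of 0.33 for O1-C7. The old bonds of the partners show a bond order of 1.35 for C6-N8, a bond order of 1.43 for C2-C7 and a bond order of 1.26 for N8-O1. How much of the whole change does that amount to? C6-C2 stands at 42% of its change in bond order, and O1-C7 stands at 28% of its change in bond order. The two forming bonds have made 35% of their change in bond order on average. What remains to be asked is the look of the transition state. The blind forecast that the transition state would be early holds: this is an early transition state.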